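`O=C[C@]1(Cl)C[C@H:8]2[C:7](=O)[O:2][C@@H:3]1[CH:5]=[CH:4]2`

Let us start with what stands on the board. C3 carries the ring oxygen O2 and is bonded to the ring carbon that bears the chlorine and the aldehyde group. C8 carries the carbonyl carbon C7 and is bonded to the ring methylene. C5 and C4 are the two carbons of the ring's carbon-carbon double bond. The reaction we are looking at is `O=C[C@]1(Cl)C[C@H:8]2[C:7](=O)[O:2][C@@H:3]1[CH:5]=[CH:4]2>>O=[C:7]=[O:2].O=C[C@]1(Cl)C[CH:8]=[CH:4][CH:5]=[CH:3]1`.

The step drawn here, read from left to right, is a retro-Diels-Alder loss of carbon dioxide from the bicyclic adduct of a 2-pyrone and an alkene.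

Reading across the arrow, two bonds break: C8-C7 and C3-O2. O2-C7 rises to a double bond in the carbon dioxide. C8-C4 and C5-C3 each rise to a double bond in the six-membered ring that remains, and C4-C5 drops to a single bond.

The saddle point and the minima on both sides are optimised at B3LYP-D3(BJ)/def2-SVP, and every other level on our list is a single point on those structures. How high is the barrier at the geometry's own level, and what does each of the other levels give for this one saddle point?

Here the level is B3LYP-D3(BJ)/def2-SVP in the gas phase, energies are told in electronic energy and a barrier is measured from the reactant at its lowest located minimum, save where something else is named. For the geometry's own level, the calculation finds a barrier that comes to 33.2 kcal/mol above the reactant at its lowest located minimum, in electronic energy at B3LYP-D3(BJ)/def2-SVP in the gas phase. For the step as a whole, we have a reaction energy of -7.9 kcal/mol between the separate, relaxed molecules of the two sides, in electronic energy at B3LYP-D3(BJ)/def2-SVP in the gas phase.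

Now the basis set changes and the functional stays: our first single point is B3LYP-D3(BJ)/6-31G(d). It gives a barrier that comes to 32.7 kcal/mol above the reactant at its lowest located minimum, in electronic energy at B3LYP-D3(BJ)/6-31G(d)//B3LYP-D3(BJ)/def2-SVP in the gas phase. The two sides of the step come out with a reaction energy of -6.9 kcal/mol between the separate, relaxed molecules of the two sides, in electronic energy at B3LYP-D3(BJ)/6-31G(d)//B3LYP-D3(BJ)/def2-SVP in the gas phase. With B3LYP-D3(BJ)/def2-SVP as the reference, B3LYP-D3(BJ)/6-31G(d)//B3LYP-D3(BJ)/def2-SVP moves the barrier, counted from the reactant at its lowest located minimum, by no more than 0.5 kcal/mol, in electronic energy in the gas phase: the two values count as about the same.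

What happens with a different functional on the basis set of the geometry's level? We write PBE0-D3(BJ)/def2-SVP on the board. This single point yields a barrier that comes to 38.4 kcal/mol above the reactant at its lowest located minimum, in electronic energy at PBE0-D3(BJ)/def2-SVP//B3LYP-D3(BJ)/def2-SVP in the gas phase. For the two sides we get a reaction energy of -0.3 kcal/mol between the separate, relaxed molecules of the two sides, in electronic energy at PBE0-D3(BJ)/def2-SVP//B3LYP-D3(BJ)/def2-SVP in the gas phase. With B3LYP-D3(BJ)/def2-SVP as the reference, PBE0-D3(BJ)/def2-SVP//B3LYP-D3(BJ)/def2-SVP gives a barrier, counted from the reactant at its lowest located minimum, that is 5.2 kcal/mol higher, in electronic energy in the gas phase.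

Next comes M06-2X/6-31G(d), which shares its basis set with our first single point. Here the step has a barrier that comes to 42.7 kcal/mol above the reactant at its lowest located minimum, in electronic energy at M06-2X/6-31G(d)//B3LYP-D3(BJ)/def2-SVP in the gas phase. Its two sides are separated by a reaction energy of -0.8 kcal/mol between the separate, relaxed molecules of the two sides, in electronic energy at M06-2X/6-31G(d)//B3LYP-D3(BJ)/def2-SVP in the gas phase. With B3LYP-D3(BJ)/def2-SVP as the reference, M06-2X/6-31G(d)//B3LYP-D3(BJ)/def2-SVP gives a barrier, counted from the reactant at its lowest located minimum, that is 9.5 kcal/mol higher, in electronic energy in the gas phase.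

One name remains, ωB97X-D/6-311+G(d,p), with a basis set that none of the others uses. We read off a barrier that comes to 37.9 kcal/mol above the reactant at its lowest located minimum, in electronic energy at ωB97X-D/6-311+G(d,p)//B3LYP-D3(BJ)/def2-SVP in the gas phase. The step as a whole shows a reaction energy of -9.5 kcal/mol between the separate, relaxed molecules of the two sides, in electronic energy at ωB97X-D/6-311+G(d,p)//B3LYP-D3(BJ)/def2-SVP in the gas phase. With B3LYP-D3(BJ)/def2-SVP as the reference, ωB97X-D/6-311+G(d,p)//B3LYP-D3(BJ)/def2-SVP gives a barrier, counted from the reactant at its lowest located minimum, that is 4.7 kcal/mol higher, in electronic energy in the gas phase.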